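Which groups sit at the reacting atoms of `CC[C:1]#[N+:2][CH2-:3].C/[CH:5]=[N:8]/C>>CC[C:1]1=[N:2][CH2:3][N:8](C)[C@@H:5]1C`? The step drawn here, read from left to right, is a 1,3-dipolar cycloaddition of a nitrile ylide to an imine.

In the nitrile ylide `[CH2-:3][N+:2]#[C:1]CC`, C1 carries an ethyl group and a triple bond to N2, which bears the positive formal charge. C3 is a methylene end with the negative formal charge. In the imine `C/[CH:5]=[N:8]/C`, C5 carries a methyl group and one hydrogen, N8 carries a methyl group, and a double bond joins C5 to N8.

Which bonds change? C1-C5 forms, C3-N8 forms, and C5-N8 drops to a single bond.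

What is new in `CC[C:1]1=[N:2][CH2:3][N:8](C)[C@@H:5]1C`? It has a five-membered ring of C1, N2, C3, N8 and C5, and it has no formal charges. C1 now bears a double bond to N2, C3 links N2 to N8, N8 is a ring amine nitrogen, and C5 is a stereocentre.

Electronic energies in the gas phase, barriers from the separated molecules; both levels on geometries from B3LYP-D3(BJ)/def2-SVP.

At B3LYP/def2-SVP this step's barrier is 11.8 kcal/mol, at B3LYP-D3(BJ)/def2-SVP 4.5 kcal/mol: a move by -7.3 kcal/mol. Among the 30 steps of its class computed alike the median move is -7.0 kcal/mol; between -8.2 kcal/mol and -6.1 kcal/mol lie eight of ten: this step lies inside that span. What carries over to a next step computed alike is the barrier at B3LYP/def2-SVP plus the class's median, with an allowance of 1.2 kcal/mol, as an estimate of the barrier at B3LYP-D3(BJ)/def2-SVP: it held in eight of ten or more of these steps. This step's own two misses: 7.3 kcal/mol with nothing added, 0.3 kcal/mol with the median added (4.8 kcal/mol against 4.5 kcal/mol); the second is within the allowance. This step is itself among the 30 steps counted.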